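How does this step run, `C[C:8](C)=[N:2][C:9](C)(N)[CH2:7]C>>C[C:8](C)(/[N:2]=[C:9](\C)N)[CH2:7]C`, and can you take me through it atom by atom?

Gladly. Begin with the drawings and read them slowly. The reactant is `C[C:8](C)=[N:2][C:9](C)(N)[CH2:7]C`. C9 carries four groups: a methyl group, an amino group, N2, and the methylene carbon C7. C7 in turn carries a methyl group, so C7 is the attached end of an ethyl group. N2 is joined to C9 by a single bond and to C8 by a double bond, and C8 carries two methyl groups.

Now the other side, `C[C:8](C)(/[N:2]=[C:9](\C)N)[CH2:7]C`. The ethyl group stands on C8, next to the two methyl groups there, and C9 keeps its methyl and amino groups. C9 and C8 both stay on N2, and the double bond has moved to the other side of it.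

From those two drawings the list of changes can be written down. C7-C9 breaks. C8-C7 forms. C9-N2 rises to a double bond. C8-N2 drops to a single bond. The ethyl group has crossed from one neighbour of N2 to the other, and at the transition state the reacting atoms C7, C8, N2 and C9 form a ring of four atoms.

Two conventions for the walk along the path: energies are given in electronic energy at B3LYP-D3(BJ)/def2-SVP in the gas phase, unless something else is named, and a barrier is counted from the minimum at the reactant end of the path, and by bond order is meant the Wiberg bond order in the IAO basis. The path has a single stage.

Keep your eye on C7 and its two carbon partners, C9 and C8. 1% into the stretch of the path in which the bonds change, the electronic energy at B3LYP-D3(BJ)/def2-SVP in the gas phase stands at 38.4 kcal/mol above the minimum at the reactant end of the path; C8-C7 is 2.74 Å long (bond order 0.01), C7-C9 is 1.86 Å long (0.84).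

Where does the transition state lie? The transition state lies at 53% of the stretch of the path in which the bonds change. How high does it stand? The calculation gives an 81.3 kcal/mol barrier in electronic energy above the minimum at the reactant end of the path at B3LYP-D3(BJ)/def2-SVP in the gas phase. Beside that stands an 87.8 kcal/mol barrier in electronic energy above the minimum at the reactant end of the path at ωB97M-V/def2-TZVP//B3LYP-D3(BJ)/def2-SVP in the gas phase.

Which of the two carbon-carbon bonds has moved further at that saddle point? At the transition state, C8-C7 is less advanced than C7-C9. And do they change together, or one after the other? Along the path C7-C9 changes before C8-C7. In numbers, C7-C9 reaches half of its change at 42% of the stretch of the path in which the bonds change, and C8-C7 reaches half of its change at 63% of that stretch.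

Now return to C7 with its partners C9 and C8. 74% into the stretch of the path in which the bonds change, the electronic energy at B3LYP-D3(BJ)/def2-SVP in the gas phase stands at 71.0 kcal/mol above the minimum at the reactant end of the path; C8-C7 is 2.27 Å long (bond order 0.66), C7-C9 is 2.75 Å long (0.03). The point at 74% of that stretch is not the path's end: its energy stands 80.0 kcal/mol above the minimum at the product end of the path. For the step as a whole, the calculation finds a reaction energy in electronic energy between the minima at the two ends of the path at B3LYP-D3(BJ)/def2-SVP in the gas phase that comes to -9.0 kcal/mol.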